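On the left of `O=[N+]([O-])c1ccc([C:2]#[N+:6][CH-:3]/[CH:8]=[CH:7]\[CH3:4])cc1>>O=[N+]([O-])c1ccc(/[CH:2]=[N:6]/[CH:3]=[CH:8]\[CH:7]=[CH2:4])cc1`, C2 carries a benzene ring with a nitro group para to it, and a triple bond joins C2 to N6. N6 bears a formal positive charge and its neighbour C3 a formal negative charge. C3 is bonded to C8, a double bond joins C8 to C7, and C7 carries the methyl carbon C4, with H4 among its hydrogens. C2 has no hydrogen on this side.

Which bonds must change to reach the right-hand side? H4-C4 breaks and H4-C2 forms. C4-C7 rises to a double bond, C8-C3 rises to a double bond, and C7-C8 drops to a single bond. On the right, a double bond joins N6 to C2, and the formal charges on N6 and C3 are gone. The nitro group and the benzene ring are drawn alike on both sides.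

Which atoms stand between the old carbon of H4 and the new one? Counting along the chain from C4 through C7, C8, C3 and N6 to C2 gives six atoms.

As drawn, from left to right, this step is a [1,6] shift of hydrogen from a methyl group, cis to the dipole on the far carbon of the vinyl group, to the nitrile carbon of a C-vinyl nitrile ylide, giving a 2-azatriene.

Where do the structures come from? The saddle point and the minima on both sides were optimised at B3LYP-D3(BJ)/def2-SVP, and every other level here is a single point on those structures. Three questions stay open. How high is the barrier at each level, what does a change of level do to it, and where does the product lie relative to the reactant? The level is B3LYP-D3(BJ)/def2-SVP in the gas phase, the energies are given in electronic energy and a barrier is counted from the reactant at its lowest located minimum, unless something else is named.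

What difference comes with a change of basis set alone?

With B3LYP-D3(BJ)/def2-SVP as the reference, B3LYP-D3(BJ)/def2-TZVP//B3LYP-D3(BJ)/def2-SVP gives a barrier, counted from the reactant at its lowest located minimum, that is 1.4 kcal/mol higher, in electronic energy in the gas phase.

Next comes a change of functional and basis set in one move.

With B3LYP-D3(BJ)/def2-SVP as the reference, M06-2X/6-31G(d)//B3LYP-D3(BJ)/def2-SVP gives a barrier, counted from the reactant at its lowest located minimum, that is 1.3 kcal/mol higher, in electronic energy in the gas phase.

How high is the saddle point at each of the four levels?

Keeping the structures of the saddle point and of the minima on both sides as B3LYP-D3(BJ)/def2-SVP gave them, the barrier in electronic energy above the reactant at its lowest located minimum in the gas phase is 12.3 kcal/mol at B3LYP-D3(BJ)/def2-SVP, 13.7 kcal/mol at B3LYP-D3(BJ)/def2-TZVP, 13.6 kcal/mol at M06-2X/6-31G(d) and 13.3 kcal/mol at ωB97M-V/def2-TZVP.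

Now the other end of the path: where does the product `C=C/C=C\N=C\c1ccc([N+](=O)[O-])cc1` lie relative to the reactant `C/C=C\[CH-][N+]#Cc1ccc([N+](=O)[O-])cc1`? For the whole step the calculation arrives at a reaction energy of -26.3 kcal/mol at B3LYP-D3(BJ)/def2-SVP in the gas phase, in electronic energy, between the reactant and the product, each at its lowest located minimum. In the same order of levels comes a reaction energy of -26.8 kcal/mol at B3LYP-D3(BJ)/def2-TZVP//B3LYP-D3(BJ)/def2-SVP in the gas phase, in electronic energy, between the reactant and the product, each at its lowest located minimum. Then stands a reaction energy of -29.9 kcal/mol at M06-2X/6-31G(d)//B3LYP-D3(BJ)/def2-SVP in the gas phase, in electronic energy, between the reactant and the product, each at its lowest located minimum. The list closes with a reaction energy of -31.2 kcal/mol at ωB97M-V/def2-TZVP//B3LYP-D3(BJ)/def2-SVP in the gas phase, in electronic energy, between the reactant and the product, each at its lowest located minimum.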